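As drawn, the diene `[CH2:5]=[CH:1]/[CH:4]=[CH:9]/C` carries a methyl group on C9, while its other terminus, C5, is an unsubstituted methylene end. In the partner `O=C1[CH:6]=[CH:3]C(=O)N1C1CC1`, the carbons C3 and C6 each sit next to a carbonyl group of a five-membered imide ring, whose nitrogen bears a cyclopropyl group. The bonds C5-C6 and C9-C3 form, C1-C4 rises to a double bond, C1-C5, C4-C9 and C3-C6 drop to single bonds, and the product is `C[C@H]1C=CC[C@@H]2C(=O)N(C3CC3)C(=O)[C@@H]21`. The reacting atoms make up a ring of six atoms at the transition state, which is of the exo kind.

The forecaster reasoned that the two carbonyl groups pull electron density from the imide double bond and make it a strong partner for the diene. It reasoned that the methyl group pushes the donating orbital of the diene up slightly, and that the cyclopropyl group is remote and nearly neutral. The forecaster argued that trading two pi bonds for two sigma bonds in an unstrained six-membered ring should release much energy.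

A convention is needed at this point: barriers are counted from the separated molecules; unless something else is named they are given in electronic energy, in the gas phase, at ωB97M-V/def2-TZVP//B3LYP-D3(BJ)/def2-SVP. For this saddle point the calculation finds a barrier in electronic energy above the separated molecules at ωB97M-V/def2-TZVP//B3LYP-D3(BJ)/def2-SVP in the gas phase that comes to 13.3 kcal/mol. On the height of the climb, the blind forecast of 17.0 kcal/mol for the barrier in electronic energy above the separated molecules at ωB97M-V/def2-TZVP//B3LYP-D3(BJ)/def2-SVP in the gas phase came out 3.7 kcal/mol too high. The energy balance of the two sides is a reaction energy of -47.7 kcal/mol in electronic energy between the separate, relaxed molecules of the two sides at ωB97M-V/def2-TZVP//B3LYP-D3(BJ)/def2-SVP in the gas phase. The blind forecast of -36.0 kcal/mol for the reaction energy in electronic energy between the separate, relaxed molecules of the two sides at ωB97M-V/def2-TZVP//B3LYP-D3(BJ)/def2-SVP in the gas phase came out 11.7 kcal/mol too high.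

The same saddle point can be quoted in other kinds of energy. As a start, going from electronic energy to electronic energy with zero-point energy at B3LYP-D3(BJ)/def2-SVP in the gas phase raises the barrier, counted from the separated molecules, by 1.9 kcal/mol. Next, going from electronic energy to enthalpy at B3LYP-D3(BJ)/def2-SVP in the gas phase raises the barrier, counted from the separated molecules, by 1.1 kcal/mol. The thermal and entropic terms then enter, and going from electronic energy to free energy (harmonic, 1 atm) at B3LYP-D3(BJ)/def2-SVP in the gas phase raises the barrier, counted from the separated molecules, by 15.5 kcal/mol. With the other treatment of the low modes, going from electronic energy to free energy (low modes after Grimme, 1 atm) at B3LYP-D3(BJ)/def2-SVP in the gas phase raises the barrier, counted from the separated molecules, by 16.1 kcal/mol. The standard state of a free energy for a dissolved species is a fixed concentration of one mole per litre in place of a fixed gas pressure.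

Turning to the level of theory on unchanged geometries, the barrier in electronic energy above the separated molecules in the gas phase, always with the saddle point and the minima on both sides as optimised at B3LYP-D3(BJ)/def2-SVP, comes to 5.9 kcal/mol at B3LYP-D3(BJ)/def2-SVP, 12.7 kcal/mol at M06-2X/def2-TZVP, 7.6 kcal/mol at PBE0-D3(BJ)/def2-TZVP, 12.7 kcal/mol at ωB97X-D/6-311+G(d,p) and 13.3 kcal/mol at ωB97M-V/def2-TZVP. Against the level of the geometry, going from B3LYP-D3(BJ)/def2-SVP to M06-2X/def2-TZVP//B3LYP-D3(BJ)/def2-SVP, in electronic energy in the gas phase, raises the barrier, counted from the separated molecules, by 6.7 kcal/mol. Likewise, going from B3LYP-D3(BJ)/def2-SVP to PBE0-D3(BJ)/def2-TZVP//B3LYP-D3(BJ)/def2-SVP, in electronic energy in the gas phase, raises the barrier, counted from the separated molecules, by 1.7 kcal/mol. The quotation that combines both corrections to the free energy is a barrier in free energy (low modes after Grimme, 1 M) above the separated molecules at ωB97M-V/def2-TZVP//B3LYP-D3(BJ)/def2-SVP in the gas phase that comes to 27.5 kcal/mol.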